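`COC(=O)[C:10]1=[C:8](OC(F)(F)F)[O:9][C:2](=[O:1])[C:3]1=[O:7]`

Notes to self, starting from the drawn reactant: the ring is five-membered, with four carbons and one oxygen. C10 carries the methyl ester group. Its ring neighbour C8 carries the trifluoromethoxy group and is bonded to the ring oxygen O9. O9 is bonded to C2, which holds the carbonyl oxygen O1. C2 is bonded to C3, which holds the carbonyl oxygen O7, and C3 closes the ring back to C10.

The step as drawn: `COC(=O)[C:10]1=[C:8](OC(F)(F)F)[O:9][C:2](=[O:1])[C:3]1=[O:7]>>COC(=O)[C:10]([C:8](OC(F)(F)F)=[O:9])=[C:3]=[O:7].[C-:2]#[O+:1]`.

As drawn, from left to right, this step is a loss of carbon monoxide from a furan-2,3-dione to an alpha-oxoketene.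

Reading the two sides, O9-C2 and C2-C3 both break, and C2 leaves with O1 as the small molecule. C2-O1 rises to a triple bond. O9-C8 rises to a double bond, C10-C8 drops to a single bond, and C3-C10 rises to a double bond.

The saddle point and the minima on both sides were optimised at B3LYP-D3(BJ)/def2-SVP, and each other level here is a single point on those geometries. So the open questions are these: how far does each level shift the barrier from the geometry's own level, how high is the barrier at each level, and what is the reaction energy at each? The level is B3LYP-D3(BJ)/def2-SVP in the gas phase and the energies are given in electronic energy, unless something else is named; a barrier is counted from the reactant at its lowest located minimum.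

Shifts come first, taking the level names one after another. Set against B3LYP-D3(BJ)/def2-SVP, B3LYP/6-31G(d)//B3LYP-D3(BJ)/def2-SVP moves the barrier, counted from the reactant at its lowest located minimum, by 0.6 kcal/mol, which counts as about the same, both in electronic energy in the gas phase. Next in this family of names, set against B3LYP-D3(BJ)/def2-SVP, B3LYP-D3(BJ)/6-31G(d)//B3LYP-D3(BJ)/def2-SVP moves the barrier, counted from the reactant at its lowest located minimum, by 0.9 kcal/mol, which counts as about the same, both in electronic energy in the gas phase. Still in the same family, set against B3LYP-D3(BJ)/def2-SVP, B3LYP-D3(BJ)/def2-TZVP//B3LYP-D3(BJ)/def2-SVP lowers the barrier, counted from the reactant at its lowest located minimum, by 3.0 kcal/mol, both in electronic energy in the gas phase. Two other functional names remain. For the first of them, set against B3LYP-D3(BJ)/def2-SVP, M06-2X/6-311+G(d,p)//B3LYP-D3(BJ)/def2-SVP lowers the barrier, counted from the reactant at its lowest located minimum, by 2.0 kcal/mol, both in electronic energy in the gas phase. For the second, set against B3LYP-D3(BJ)/def2-SVP, PBE0-D3(BJ)/def2-TZVP//B3LYP-D3(BJ)/def2-SVP raises the barrier, counted from the reactant at its lowest located minimum, by 3.8 kcal/mol, both in electronic energy in the gas phase.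

And the barriers themselves, in the same order of levels? The barrier in electronic energy above the reactant at its lowest located minimum in the gas phase, always with the saddle point and the minima on both sides as optimised at B3LYP-D3(BJ)/def2-SVP, comes to 17.0 kcal/mol at B3LYP-D3(BJ)/def2-SVP, 16.3 kcal/mol at B3LYP/6-31G(d), 16.0 kcal/mol at B3LYP-D3(BJ)/6-31G(d), 14.0 kcal/mol at B3LYP-D3(BJ)/def2-TZVP, 15.0 kcal/mol at M06-2X/6-311+G(d,p) and 20.7 kcal/mol at PBE0-D3(BJ)/def2-TZVP.

Now the two sides of the step. What energy separates them at each level? The step comes with a 4.6 kcal/mol reaction energy in electronic energy between the separate, relaxed molecules of the two sides at B3LYP-D3(BJ)/def2-SVP in the gas phase. Next stands a 2.4 kcal/mol reaction energy in electronic energy between the separate, relaxed molecules of the two sides at B3LYP/6-31G(d)//B3LYP-D3(BJ)/def2-SVP in the gas phase. Beside it goes a 5.5 kcal/mol reaction energy in electronic energy between the separate, relaxed molecules of the two sides at B3LYP-D3(BJ)/6-31G(d)//B3LYP-D3(BJ)/def2-SVP in the gas phase. The list continues with a -1.3 kcal/mol reaction energy in electronic energy between the separate, relaxed molecules of the two sides at B3LYP-D3(BJ)/def2-TZVP//B3LYP-D3(BJ)/def2-SVP in the gas phase. Then comes a -3.7 kcal/mol reaction energy in electronic energy between the separate, relaxed molecules of the two sides at M06-2X/6-311+G(d,p)//B3LYP-D3(BJ)/def2-SVP in the gas phase. The final entry is an 8.7 kcal/mol reaction energy in electronic energy between the separate, relaxed molecules of the two sides at PBE0-D3(BJ)/def2-TZVP//B3LYP-D3(BJ)/def2-SVP in the gas phase.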